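The bonds to be made and broken lie among the labelled atoms of the step `CC(C)(C)c1ccc[c:1]([C:4](=O)[N:6]=[N+:9]=[N-:2])c1>>CC(C)(C)c1ccc[c:1]([N:6]=[C:4]=O)c1.[N:9]#[N:2]`: C1-N6, C1-C4 and N6-N9. As drawn, from left to right, this step is a Curtius rearrangement.

The reactant `CC(C)(C)c1cccc(C(=O)N=[N+]=[N-])c1` is an acyl azide: a benzoyl azide that carries a tert-butyl group at a meta position of its ring. The products are the aryl isocyanate `CC(C)(C)c1cccc(N=C=O)c1` and dinitrogen, `N#N`. The benzene ring has six carbon atoms in both the azide and the isocyanate, and its ring bonds stand outside the list of bonds that change.

The labels run along the chain. C1 is the ring carbon that bears the acyl azide group. C4 is the carbonyl carbon joined to C1. N6 is the azide nitrogen bound to C4, N9 is the central nitrogen, with a formal positive charge, and N2 is the terminal nitrogen, with a formal negative charge.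

Between the two ends, C1-C4 breaks and C1-N6 forms: the ring carbon C1 moves from C4 to N6, and the ring stays whole. In the same step N6-N9 breaks, and N9 and N2 leave as a molecule of their own. That makes two bonds broken and one new bond. Two further bonds keep their partners and change in order. C4-N6 rises to a double bond, and the isocyanate has its nitrogen-carbon-oxygen chain. N9-N2 rises to a triple bond, from the double bond drawn in the azide, and the formal charges on N9 and N2 are gone in dinitrogen.

As for the groups at the reacting atoms, C1 bears the carbonyl carbon in the azide, and the product bears N6 in that place. The two ring neighbours of C1 are ring carbons with hydrogen on them. The tert-butyl group stands on the ring carbon two ring bonds from C1, on the far side of one of these neighbours. C1, C4, N6, N9 and N2 all carry no hydrogen. C4 keeps its oxygen in the isocyanate, where that oxygen and N6 are the two neighbours of C4.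

Energies are electronic, at B3LYP-D3(BJ)/def2-SVP in the gas phase, counted from the minimum at the reactant end of the path; how far a bond has come means the share made of its change in Wiberg bond order between the path's two ends. The barrier comes to 40.9 kcal/mol, the reaction energy to -47.0 kcal/mol. The saddle point has C1-N6 at 2.12 Å (bond order 0.18), C1-C4 at 1.55 Å (bond order 0.81) and N6-N9 at 1.77 Å (bond order 0.52). 34%: so far, on the mean, the three forming and breaking bonds have come at the saddle point; over 165 steps of the class, computed alike, the median is 35%, and the middle eight tenths run from 33% to 36%: this step lies at the lower edge of that span, within a point of its end. Up to a reaction energy of -47.7 kcal/mol, their median, these steps make up the more downhill half, with saddle points at a median of 35%; the other half at 35%: within a point of each other: in this class the two halves do not part; this step is of the less downhill half. Three classes, computed alike and ordered by their median reaction energies, each with that median and, behind it, the median of how far the bonds have come at its saddle points: this step's own class, 165 steps: -47.7 kcal/mol, 35%; 45 steps of the kind a 1,3-dipolar cycloaddition of an azimine to an alkene: -26.9 kcal/mol, 39%; 46 steps of the kind a 1,3-shift of a silyl group from nitrogen to oxygen: +9.2 kcal/mol, 51%. In this step's class the bonds have come within 2 points of the class's median in eight of ten or more of the steps: so much to allow for on a next step of the class. With the geometries unchanged, a better level, ωB97M-V/def2-TZVP, gives this step a barrier of 31.7 kcal/mol and a reaction energy of -55.1 kcal/mol. At ωB97M-V/def2-TZVP the median reaction energy for this step's class would be about -56 kcal/mol in place of -47.7 kcal/mol.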